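`CC/[N:7]=[CH:6]/[CH:5]=[C:8](/C)[O:3][SiH:4](C)C>>CC[N:7](/[CH:6]=[CH:5]\[C:8](C)=[O:3])[SiH:4](C)C`

`C/[C:8](=[CH:5]/[CH:6]=[N:7]/C(F)(F)F)[O:3][SiH:4](C)C>>C[C:8](/[CH:5]=[CH:6]\[N:7](C(F)(F)F)[SiH:4](C)C)=[O:3]`

The pair shown is made of two reactions of a single class: from left to right as drawn, a 1,5-shift of a silyl group from oxygen to nitrogen each time.

The ethyl member and the trifluoromethyl member differ in one group: an ethyl group on N7 in the ethyl member, a trifluoromethyl group on N7 in the trifluoromethyl member. On the left-hand side of each reaction stands an open chain running from N7 through C6 and C5 to C8. N7 is double-bonded to C6, C5 is double-bonded to C8, and C8 bears a methyl group and O3, which carries the dimethylsilyl group through Si4. On the right-hand side stands an open-chain ketone whose nitrogen N7 bears the dimethylsilyl group. In both members the N7-Si4 bond is new on the right-hand side, and the O3-Si4 bond is gone. C6-C5 rises to a double bond, and C8-O3 rises to a double bond. N7-C6 drops to a single bond, and C5-C8 drops to a single bond. The changed group sits directly on N7, one of the atoms whose bonds change, on each side of the reaction. On the right-hand side N7 holds this group, Si4 and C6, each through a single bond.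

The structures of reactants and products were optimised once, at B3LYP-D3(BJ)/def2-SVP, and their harmonic frequencies come from that level too; neither the level nor the medium changes: each number is a reaction energy at B3LYP-D3(BJ)/def2-SVP in the gas phase; lower means further towards the negative; at 1.0 kcal/mol or less apart, two reaction energies are too close to call; both reaction energies are defined alike: the difference between the reactant and the product, each at its lowest located minimum, with the left-hand side subtracted; the conditions behind a free energy are an ideal gas at 1 atm for each molecule, and 298.15 K.

In electronic energy, -2.1 kcal/mol is computed as the reaction energy of the ethyl member, 2.1 kcal/mol as that of the trifluoromethyl member: a difference of 4.2 kcal/mol, and the ethyl member lies lower.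

The ethyl member has a reaction energy of -1.6 kcal/mol in free energy, the trifluoromethyl member one of 2.7 kcal/mol: the ethyl member is lower in reaction energy by 4.3 kcal/mol.

The difference, the trifluoromethyl member's reaction energy less the ethyl member's, is what a formal exchange would cost or give: the trifluoromethyl member's reaction forwards together with the ethyl member's backwards.

As the kind of energy changes, the ethyl member's reaction energy shifts by +0.5 kcal/mol, the trifluoromethyl member's by +0.6 kcal/mol; with its sign, the difference is +4.2 kcal/mol before and +4.3 kcal/mol after the change, 0.1 kcal/mol apart.

For this class the count runs over 32 pairs, which draw on 35 reactions: the median shift of a reaction energy is 1.3 kcal/mol in size, the median change of a difference 0.2 kcal/mol; eight in ten differences change by 0.6 kcal/mol or less; of 20 pairs with a lower member in electronic energy, that member is still the lower in free energy in 17, the other one in none, and the call is too close in 3; that count includes this pair.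

If the pair is a new one of this class, take the difference as it stands in electronic energy and use that value in free energy: eight pairs out of ten stay within 0.6 kcal/mol; the lower member stays the lower in 17 of 20 pairs that can be ranked; for a single reaction energy the median shift is 1.3 kcal/mol, two times the difference's 0.2 kcal/mol or more; the accuracy of the harmonic treatment is not what these counts test.

Held against that rule, this pair's difference changes by 0.1 kcal/mol, within the rule's 0.6 kcal/mol; the ethyl member stays the lower member, in electronic energy and in free energy.

How often such an estimate holds was counted on some computed cases of the class; for further cases it may hold less often.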